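The groups on the reacting atoms can be read off the drawn reaction, `CC(=O)/[CH:3]=[N+:8](/C)[O-:7].C[C:5](C)=[CH:2]C(F)(F)F>>CC(=O)[C@@H:3]1[N:8](C)[O:7][C:5](C)(C)[C@@H:2]1C(F)(F)F`. On the left, C3 carries an acetyl group and a hydrogen and is double-bonded to N8. N8 holds a methyl group and a formal positive charge, and O7, bonded to N8, holds a formal negative charge. In the other partner, C5 carries two methyl groups, while C2, across the double bond from C5, carries the trifluoromethyl group and a hydrogen.

As drawn, from left to right, this step is a 1,3-dipolar cycloaddition of a nitrone to an alkene.

Two bonds form, C3-C2 and O7-C5. C3-N8 drops to a single bond, and so does C2-C5. The ring of the drawn product contains five atoms, in the sequence C3, N8, O7, C5, C2. The acetyl group and the trifluoromethyl group therefore stand on neighbouring ring atoms, and the two methyl groups on C5 stand next to O7. The formal charges of the left-hand partner are absent from the product as drawn, and C3 and C2 are drawn as stereocentres there. The path in the calculation runs through the exo, s-trans transition state, in which the reacting atoms form a ring of five atoms. The reference group for exo is the trifluoromethyl group on the alkene, and s-trans refers to the carbonyl group on C3.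

The setting, unless another is named: electronic energy, B3LYP-D3(BJ)/def2-SVP, the gas phase, with a barrier measured from the complex of the two partners. The bond orders are of Wiberg's kind, in the IAO basis and the charges are IAO charges.

The two distances to watch are C3-C2 and O7-C5. Once 3% of the stretch of the path in which the bonds change lies behind, the electronic energy at B3LYP-D3(BJ)/def2-SVP in the gas phase has come to 9.0 kcal/mol above the complex of the two partners; C3-C2 measures 2.79 Å (bond order 0.05), O7-C5 measures 2.52 Å (0.06).

Where on the path does the transition state lie? The transition state lies at 51% of the stretch of the path in which the bonds change.

How high does it stand? The step carries a barrier of 19.0 kcal/mol at B3LYP-D3(BJ)/def2-SVP in the gas phase, in electronic energy, above the complex of the two partners. Beside it stands a barrier of 22.1 kcal/mol at ωB97M-V/def2-TZVP//B3LYP-D3(BJ)/def2-SVP in the gas phase, in electronic energy, above the complex of the two partners.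

How far have the two forming bonds come at this transition state? The two forming bonds have made 38% of their change in bond order at the transition state, on average: by that measure (under 40% early, over 60% late) it is early; where it lies on the way, in per cent of the stretch, is another measure.

Do C3-C2 and O7-C5 change together or one after the other? Along the path O7-C5 and C3-C2 change together. C3-C2 has made half of its change by 59% of the stretch of the path in which the bonds change, and O7-C5 has made half of its change by 59% of that stretch. The path has a single stage.

On the far side of the transition state, C3-C2 and O7-C5 are again the bonds to look at. Once 77% of the stretch of the path in which the bonds change lies behind, the electronic energy at B3LYP-D3(BJ)/def2-SVP in the gas phase has come to 10.0 kcal/mol above the complex of the two partners; C3-C2 measures 1.92 Å (bond order 0.72), O7-C5 measures 1.79 Å (0.67).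

The point at 77% of that stretch is not the path's end: its energy stands 26.8 kcal/mol above the minimum at the product end of the path. The calculation gives a reaction energy of -16.8 kcal/mol at B3LYP-D3(BJ)/def2-SVP in the gas phase, in electronic energy, between the minima at the two ends of the path.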